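Which bonds change in the step `c1c(C(F)(F)F)cc(cc1C(F)(F)F)S(Nc1ccc(cc1)-c1ccnc([CH:4]=[CH2:3])c1)(=O)=O.F[C:5](F)F>>FC(F)(F)c1cc(C(F)(F)F)cc(c1)S(=O)(Nc1ccc(cc1)-c1ccnc(c1)[CH:4][CH2:3][C:5](F)(F)F)=O`, how long are they at the saddle point, and how large is the barrier?

One bond has to form, C3-C5, between the methylene carbon C3 of the vinyl group and the radical carbon C5, and no bond has to break. C3-C4 falls to a single bond. In kind, the step is an attack of a carbon radical on the methylene end of a vinyl arene.

C4 carries the pyridine ring, joined at the ring carbon next to the ring nitrogen, and C5 carries three fluorine atoms. In the product C4 has a hydrogen, the ring and C3 as its neighbours and bears the unpaired electron. The sulfonamide part of the substrate is drawn unchanged on both sides.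

Two questions are open at the transition state: how long is the new bond there, and how much has C3-C4 changed from the reactant? The computation returns C3-C4 of length 1.33 Å at the start of the path. It then places C3-C5 at 2.52 Å in the transition structure, beside C3-C4 at 1.34 Å in the transition structure. Next come C3-C5 at 1.51 Å at the path's product end and C3-C4 at 1.49 Å at the product end of the path.

How high is the climb to that transition state, and where does the step finish? Now the energies: the measure is gas-phase free energy (298 K and 1 atm, low modes after Grimme), from the partners' complex. Behind energies and coordinates stands the neural network potential OrbMol v2. The climb comes out as a 2.7 kcal/mol barrier. The step as a whole has a -41.4 kcal/mol reaction energy, between the minima at either end. Only one starting arrangement and conformer of the partners was followed. The potential aims to copy ωB97M-V/def2-TZVPD.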